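`CC/[CH:5]=[CH:4]/[CH:2]=[CH2:9].O=C1NC(=O)[CH:7]=[CH:8]1`

I start with the groups. C5 carries an ethyl group. C9 is a methylene end with nothing on it. C7 and C8 are joined by a double bond, and each sits next to a carbonyl carbon in a five-membered ring that also holds a nitrogen. I write the step out: `CC/[CH:5]=[CH:4]/[CH:2]=[CH2:9].O=C1NC(=O)[CH:7]=[CH:8]1>>CC[C@H:5]1[CH:4]=[CH:2][CH2:9][C@@H:8]2C(=O)NC(=O)[C@H:7]12`.

The step drawn here, read from left to right, is a Diels-Alder reaction.

C9-C8 forms. C5-C7 forms. So two bonds form, and a new six-membered ring closes. C2-C4 rises to a double bond. C9-C2 drops to a single bond. C4-C5 drops to a single bond. C8-C7 drops to a single bond. The path I follow is the exo one.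

Now for what one would expect from the structures alone. The forecaster reasoned that the ethyl group would raise the diene's highest occupied orbital a little. The forecaster reasoned that the two carbonyl groups would lower the dienophile's empty orbital and give a good match. The forecaster expected the diene to pay a cost for reaching the s-cis form. The forecaster assumed a small exo penalty on top of a typical barrier. The forecaster argued that trading two pi bonds for two sigma bonds would make the step strongly exothermic. The forecaster judged that the new ring fused to the imide ring would carry no heavy penalty.

How high is the climb? I fix the convention first: unless the sentence names something else, read every energy as electronic energy at ωB97M-V/def2-TZVP on geometries from B3LYP-D3(BJ)/def2-SVP in the gas phase and every barrier as measured from the separated molecules.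

The calculation finds a 13.1 kcal/mol barrier above the separated molecules, in electronic energy at ωB97M-V/def2-TZVP//B3LYP-D3(BJ)/def2-SVP in the gas phase. As for the climb, the blind forecast of 17.0 kcal/mol for the barrier in electronic energy above the separated molecules at ωB97M-V/def2-TZVP//B3LYP-D3(BJ)/def2-SVP in the gas phase came out 3.9 kcal/mol too high.

That is the bare electronic energy. Now I change the kind of energy, one step at a time.

Zero-point energy comes first, and it brings a 15.0 kcal/mol barrier above the separated molecules, in electronic energy with zero-point energy at ωB97M-V/def2-TZVP//B3LYP-D3(BJ)/def2-SVP in the gas phase. Enthalpy is next, with a 14.3 kcal/mol barrier above the separated molecules, in enthalpy at ωB97M-V/def2-TZVP//B3LYP-D3(BJ)/def2-SVP in the gas phase. Free energy comes after that, and here I have a 27.9 kcal/mol barrier above the separated molecules, in free energy (harmonic, 1 atm) at ωB97M-V/def2-TZVP//B3LYP-D3(BJ)/def2-SVP in the gas phase.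

The low modes need a word. The treatment after Grimme gives each vibration an entropy between that of a harmonic oscillator and that of a free rotor, the softer the vibration the closer to the rotor, while zero-point energy and enthalpy stay harmonic. That treatment brings a 28.5 kcal/mol barrier above the separated molecules, in free energy (low modes after Grimme, 1 atm) at ωB97M-V/def2-TZVP//B3LYP-D3(BJ)/def2-SVP in the gas phase.

The last choice is the standard state. With harmonic modes I have a 26.0 kcal/mol barrier above the separated molecules, in free energy (harmonic, 1 M) at ωB97M-V/def2-TZVP//B3LYP-D3(BJ)/def2-SVP in the gas phase. With the low-mode treatment I have a 26.6 kcal/mol barrier above the separated molecules, in free energy (low modes after Grimme, 1 M) at ωB97M-V/def2-TZVP//B3LYP-D3(BJ)/def2-SVP in the gas phase.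

Now, where does the step lead? The step has a -41.5 kcal/mol reaction energy between the minima at the two ends of the path, in electronic energy at B3LYP-D3(BJ)/def2-SVP in the gas phase. The calculation also has a -45.1 kcal/mol reaction energy between the minima at the two ends of the path, in electronic energy at ωB97M-V/def2-TZVP//B3LYP-D3(BJ)/def2-SVP in the gas phase. The step then shows a -47.5 kcal/mol reaction energy between the separate, relaxed molecules of the two sides, in electronic energy at ωB97M-V/def2-TZVP//B3LYP-D3(BJ)/def2-SVP in the gas phase. The blind forecast of -36.0 kcal/mol for the reaction energy in electronic energy between the separate, relaxed molecules of the two sides at ωB97M-V/def2-TZVP//B3LYP-D3(BJ)/def2-SVP in the gas phase came out 11.5 kcal/mol too high.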